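`N#C/[CH:5]=[CH:2]\[CH:7]=[CH2:3].O=C/[CH:6]=[CH:4]/Cl`

What happens to the barrier of this ring closure when the group on C5 of the diene is changed?

Let us take it slowly and begin with the drawings, where the cyano case can stand for all four: `N#C/[CH:5]=[CH:2]\[CH:7]=[CH2:3].O=C/[CH:6]=[CH:4]/Cl>>N#C[C@@H:5]1[CH:2]=[CH:7][CH2:3][C@H:6](C=O)[C@H:4]1Cl`. The dienophile `O=C/[CH:6]=[CH:4]/Cl` is the same in every member. Its C6 carries the aldehyde group and its C4 carries a chlorine atom. The diene has a plain methylene end at C3. Its other end, C5, carries the group that varies, and that is the one place where the members differ. The atom labels are the same in all four, so you only need to learn them once.

Now see what has to happen. The new bonds are C3-C6 and C5-C4. Along the chain, C7-C2 rises to a double bond, while C3-C7, C2-C5 and C6-C4 each drop to a single bond. All six changes belong to one reaction step. Trace the new ring in the product `N#C[C@@H:5]1[CH:2]=[CH:7][CH2:3][C@H:6](C=O)[C@H:4]1Cl`: walk from C5 to C2, on to C7, C3, C6 and C4, and back to C5. That gives a ring of six carbons. The varied group sits directly on C5, a reacting atom. The chlorine sits on C4, the atom that C5 bonds to. In the product those two groups stand on neighbouring ring carbons.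

Next, sort the members by the atom that joins the group to C5. In the cyano member, `C=C/C=C\C#N`, that atom is a carbon with a triple bond to nitrogen. In the acetoxy member, `C=C/C=C\OC(C)=O`, and the methoxy member, `C=C/C=C\OC`, it is an oxygen. The acetoxy oxygen is bonded to a carbonyl carbon, and the methoxy oxygen is bonded to a methyl carbon. In the chloro member, `C=C/C=C\Cl`, it is a chlorine atom, and the group ends there.

Before any number, here is how a forecaster reasoned from the structures alone. The forecaster reasoned that the aldehyde would leave the dienophile electron-poor and that the barrier would depend on how well the group on C5 could push electron density into the new bonds. The forecaster judged that the methoxy group would be the strongest donor through its lone pair and that it would give the lowest barrier. The forecaster reasoned that the ester carbonyl would pull part of the oxygen lone pair away and that the acetoxy group would sit second. The forecaster thought that the chloro group would donate poorly and would come third. The forecaster argued that the cyano group would lower the frontier orbital of the diene and would show the highest barrier.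

Now let us turn to the calculation. Energies are given in electronic energy at ωB97M-V/def2-TZVP//B3LYP-D3(BJ)/def2-SVP in the gas phase, unless something else is named, and a barrier is counted from the separated molecules. The members are compared by their exo transition states, and the endo ones are left out. For the height of the four barriers, the blind forecast that the barriers would rise in the order the methoxy member, the acetoxy member, the chloro member and the cyano member does not hold: in rising order of the barrier in electronic energy above the separated molecules at ωB97M-V/def2-TZVP//B3LYP-D3(BJ)/def2-SVP in the gas phase: the acetoxy member, 19.2 kcal/mol; the methoxy member, 21.0 kcal/mol; the cyano member, 25.8 kcal/mol, and the chloro member, 26.5 kcal/mol, about the same. That spread comes to a range of 7.3 kcal/mol between the lowest and the highest value of the barrier in electronic energy above the separated molecules at ωB97M-V/def2-TZVP//B3LYP-D3(BJ)/def2-SVP in the gas phase in the series.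

With the heights in place, we can go through the other quantities one at a time. Start with the energy of the whole reaction. In rising order of the reaction energy in electronic energy between the separate, relaxed molecules of the two sides at ωB97M-V/def2-TZVP//B3LYP-D3(BJ)/def2-SVP in the gas phase: the acetoxy member, -46.1 kcal/mol, and the chloro member, -46.0 kcal/mol, about the same; the methoxy member, -44.0 kcal/mol; the cyano member, -40.7 kcal/mol. Does the reaction energy go along with the barrier here? Among the four members, in three of the four pairs that differ in both, the lower barrier in electronic energy above the separated molecules at ωB97M-V/def2-TZVP//B3LYP-D3(BJ)/def2-SVP in the gas phase goes with the lower reaction energy between the separate, relaxed molecules of the two sides, in the other one with the higher; in one further pair the barrier differs though the reaction energy does not.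

Next come the two new bonds at the saddle point. Bond orders are Wiberg bond orders in the IAO basis, at B3LYP-D3(BJ)/def2-SVP. The transition state is early in all four members. On average the two forming bonds stand at 35% of their change in bond order at the transition state of the cyano member, and on average the two forming bonds stand at 36% of their change in bond order at the transition state of the acetoxy member. On average the two forming bonds stand at 37% of their change in bond order at the transition state of the methoxy member, and on average the two forming bonds stand at 34% of their change in bond order at the transition state of the chloro member.

How evenly do the two bonds share that change? In rising order of the synchronicity at the transition state: the acetoxy member, 0.83, and the chloro member, 0.84, and the methoxy member, 0.86, about the same; the cyano member, 0.98. C5-C4 and C3-C6 are about equally far along at the transition state of the cyano member.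

Now look at the distances themselves. The optimised saddle points have C3-C6 at 2.29 Å and C5-C4 at 2.25 Å at the transition state of the cyano member and C3-C6 at 2.39 Å and C5-C4 at 2.11 Å at the transition state of the acetoxy member. The remaining two have C3-C6 at 2.36 Å and C5-C4 at 2.13 Å at the transition state of the methoxy member and C3-C6 at 2.41 Å and C5-C4 at 2.16 Å at the transition state of the chloro member. Does the C3-C6 distance at the transition state go along with the barrier? Among the four members, in two of the three pairs that differ in both, the lower barrier in electronic energy above the separated molecules at ωB97M-V/def2-TZVP//B3LYP-D3(BJ)/def2-SVP in the gas phase goes with the longer C3-C6 distance at the transition state, in the other one with the shorter: the two do not go one way together; in two further pairs the barrier differs though that distance does not. Now the other new bond. Does the C5-C4 distance at the transition state go along with the barrier? Among the four members, in every pair that differs in both, the lower barrier in electronic energy above the separated molecules at ωB97M-V/def2-TZVP//B3LYP-D3(BJ)/def2-SVP in the gas phase goes with the shorter C5-C4 distance at the transition state; in two further pairs the barrier differs though that distance does not.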